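I start with the reactant, `FC(F)(F)[C@H:9]([CH2:1][CH:8]=[CH2:3])[CH:4]=[CH2:7]`. C9 carries the trifluoromethyl group, one hydrogen, and two carbon arms. One arm is the vinyl group, C4 and C7. The other arm is the allyl group, with the methylene C1 on C9, then C8, then the terminal C3. Two terminal alkene carbons, C7 and C3, sit at the two ends of a chain of six carbons. I commit to that chain as the reacting frame.

Now the product, `FC(F)(F)/[CH:9]=[CH:4]\[CH2:7][CH2:3][CH:8]=[CH2:1]`. The trifluoromethyl group still sits on C9. C3-C7 forms. C1-C9 breaks. C8-C1 rises to a double bond, and C9-C4 rises to a double bond. C3-C8 drops to a single bond, and C4-C7 drops to a single bond. Six bonds change in the same step, and the carbon that carries the trifluoromethyl group ends up as an alkene carbon. At the saddle point the reacting atoms form a ring of six atoms, in a chair shape.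

The saddle point and the minima on both sides were optimised at B3LYP-D3(BJ)/def2-SVP in the gas phase. Every other level is a single point on those geometries. I need a convention before I take any energy: unless something else is named, an energy here is an electronic energy at B3LYP-D3(BJ)/def2-SVP in the gas phase, and a barrier is counted from the reactant at its lowest located minimum.

How high is the barrier at the geometry's own level? The calculation gives a barrier in electronic energy above the reactant at its lowest located minimum at B3LYP-D3(BJ)/def2-SVP in the gas phase that comes to 32.4 kcal/mol.

What do the other levels give for the same saddle point? I take them one name after another. The next level yields a barrier in electronic energy above the reactant at its lowest located minimum at M06-2X/def2-TZVP//B3LYP-D3(BJ)/def2-SVP in the gas phase that comes to 37.3 kcal/mol. Then the calculation gives a barrier in electronic energy above the reactant at its lowest located minimum at ωB97X-D/6-311+G(d,p)//B3LYP-D3(BJ)/def2-SVP in the gas phase that comes to 39.3 kcal/mol. With the remaining basis set I get a barrier in electronic energy above the reactant at its lowest located minimum at ωB97X-D/def2-TZVP//B3LYP-D3(BJ)/def2-SVP in the gas phase that comes to 39.9 kcal/mol.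

Where does the product stand against the reactant? At the geometry's own level the calculation gives a 1.6 kcal/mol reaction energy in electronic energy between the separate, relaxed molecules of the two sides at B3LYP-D3(BJ)/def2-SVP in the gas phase. Next comes a 2.8 kcal/mol reaction energy in electronic energy between the separate, relaxed molecules of the two sides at M06-2X/def2-TZVP//B3LYP-D3(BJ)/def2-SVP in the gas phase. Then I find a 2.2 kcal/mol reaction energy in electronic energy between the separate, relaxed molecules of the two sides at ωB97X-D/6-311+G(d,p)//B3LYP-D3(BJ)/def2-SVP in the gas phase. The remaining value is a 2.0 kcal/mol reaction energy in electronic energy between the separate, relaxed molecules of the two sides at ωB97X-D/def2-TZVP//B3LYP-D3(BJ)/def2-SVP in the gas phase.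

How much does the barrier move when I change the level? Same order of levels again. By the calculation, set against B3LYP-D3(BJ)/def2-SVP, M06-2X/def2-TZVP//B3LYP-D3(BJ)/def2-SVP raises the barrier, counted from the reactant at its lowest located minimum, by 4.9 kcal/mol, both in electronic energy in the gas phase. Next, set against B3LYP-D3(BJ)/def2-SVP, ωB97X-D/6-311+G(d,p)//B3LYP-D3(BJ)/def2-SVP raises the barrier, counted from the reactant at its lowest located minimum, by 6.9 kcal/mol, both in electronic energy in the gas phase. And then, set against B3LYP-D3(BJ)/def2-SVP, ωB97X-D/def2-TZVP//B3LYP-D3(BJ)/def2-SVP raises the barrier, counted from the reactant at its lowest located minimum, by 7.5 kcal/mol, both in electronic energy in the gas phase.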